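The forecaster could see no number of the calculation. It could see the structures, the bonds that change, the level and the medium. I write the drawing down: `c1c(CNc2nc(C)ccc2)c2c(nccc2)[c:8]([O-:3])c1.[CH3:7][Br:9]>>c1cnc2[c:8]([O:3][CH3:7])ccc(CNc3cccc(C)n3)c2c1.[Br-:9]`

In kind, the step is a substitution of halide by an aryloxide.

I read the drawing for myself. In the substrate the negative charge sits on O3, and O3 is bonded to C8. In the bromomethane C7 is the methyl carbon, and it carries Br9. In the products O3-C7 forms and C7-Br9 breaks. I commit to that list of bonds.

Now the forecaster's reasoning, one step at a time. The forecaster pictured O3 attacking C7 opposite the bromine. It reasoned that a methyl carbon would cost little to reach. It thought bromide should be a good leaving group. The forecaster judged that charge spread into the fused rings would make the oxide a modest nucleophile. It judged that the effects of the ring nitrogen would roughly cancel.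

The energy came next in its reasoning. The forecaster expected the separated partners to fall into an ion-dipole well. It reasoned that the central barrier would climb back to about the level of the separated species. It argued that joining two species would add an entropy cost in free energy. The forecaster concluded with one figure for the barrier.

The geometry came last. The forecaster reasoned that a strong new carbon-oxygen bond would make the step exergonic. It inferred that the transition state should be fairly central. It expected C7-Br9 to be stretched beyond its usual length. It expected O3-C7 to stand beyond a normal ether bond. The forecaster concluded with one length for each of these two bonds.

Now I leave the forecast and open the calculation.

Behind both geometries and energies stands OrbMol v2, which is a neural network potential.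

One convention comes in here: the zero is the separated molecules, in gas-phase free energy (1 atm, 298 K, low modes after Grimme), if nothing else is said.

I want the height of the barrier. The calculation gives a 14.4 kcal/mol barrier. The blind guess of 9.0 kcal/mol for the barrier lies 5.4 kcal/mol under the calculated value. One initial conformer lies behind the barrier.

I turn to the balance of the step. I write down a -7.8 kcal/mol reaction energy, between the separated, relaxed molecules of the two sides.

Now the geometry. At the transition state I read an angle O3-C7-Br9 of 175° at the transition state.

Wiberg bond orders and charges are those of GFN2-xTB.

In that same picture I note O3-C7 with a bond order of 0.34 at the saddle, C7-Br9 with a bond order of 0.55 and C8-O3 with a bond order of 1.38.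

I take the breaking bond now. The reactant has C7-Br9 at 1.97 Å at the reactant end. The saddle point has C7-Br9 measuring 2.40 Å in the transition structure. The guess of 2.31 Å for C7-Br9 is 0.09 Å shorter than the calculated value.

I take the new bond last. The product has O3-C7 of length 1.46 Å at the end of the path. The computed saddle point shows O3-C7 measuring 2.00 Å in the transition structure. The guess of 2.02 Å for O3-C7 is 0.02 Å longer than the calculated value. The potential stands in for ωB97M-V/def2-TZVPD.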